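What did the forecaster have to go on? It could see the structures: the lactone `O=[C:2]1[CH2:5][CH:4]=[C:6](c2ncco2)[CH2:8][O:3]1` on one side, and on the other carbon dioxide, `O=C=O`, and the diene `C=CC(=C)c1ncco1`. It could see which bonds change, along with the level and the medium. It could see no number from the calculation.

Read the structures with me. The reactant is a six-membered lactone. Walk round the ring from the carbonyl carbon C2. Next comes the ring oxygen O3, then the methylene carbon C8, then C6, which carries the oxazolyl ring, then C4, then the methylene carbon C5, which is joined back to C2. C4 and C6 share the carbon-carbon double bond of the ring.

What has to happen? C5-C2 breaks and C8-O3 breaks, so the ring falls apart into two molecules. C5-C4 rises to a double bond, C6-C8 rises to a double bond and C4-C6 drops to a single bond. O3-C2 rises to a double bond, and that gives you carbon dioxide.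

What would you guess from this alone? The forecaster reasoned that two strong sigma bonds must be loosened before any payback could come. It expected the stability of carbon dioxide to be set against a well-bound ring. The forecaster concluded that the barrier should be thermally demanding.

Would the two breaking bonds stretch equally? The forecaster reasoned that the carbon-oxygen bond was polar and the weaker of the two. It argued that stretching C8-O3 should build allylic positive character at C8 and spread it over C6 and C4, but it was mistaken about C6, since allylic resonance shares the charge only between the end carbons, C8 and C4. It expected the carbonyl to absorb the negative character on O3. It also mistakenly expected the oxazolyl ring on C6 to conjugate with the allylic charge, which a group on the middle carbon of an allyl unit cannot do. The forecaster concluded that C8-O3 should be the longer and more broken bond at the transition state, with C5-C2 the shorter of the two.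

And where should the transition state lie? The forecaster reasoned that both bonds must stretch. It concluded that the transition state should lie midway between the lactone and the fragments.

Now to the calculation. How high is the climb? Unless something else is named, an energy here is a free energy (low modes after Grimme, 1 M) at M06-2X/def2-TZVP on geometries from B3LYP-D3(BJ)/def2-SVP in the gas phase, and a barrier is counted from the minimum at the reactant end of the path. For this ring opening the calculation gives a 44.6 kcal/mol barrier in free energy (low modes after Grimme, 1 M) above the minimum at the reactant end of the path at M06-2X/def2-TZVP//B3LYP-D3(BJ)/def2-SVP in the gas phase. The blind forecast of 40.0 kcal/mol for the barrier in free energy (low modes after Grimme, 1 M) above the minimum at the reactant end of the path at M06-2X/def2-TZVP//B3LYP-D3(BJ)/def2-SVP in the gas phase lies 4.6 kcal/mol under the calculated value. For the whole step you get a reaction energy in free energy (low modes after Grimme, 1 M) between the minima at the two ends of the path at M06-2X/def2-TZVP//B3LYP-D3(BJ)/def2-SVP in the gas phase that comes to -5.0 kcal/mol.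

Turn to the geometry, where you follow each breaking bond along the path. The carbon-carbon bond comes first in our walk. The path starts with C5-C2 measuring 1.52 Å at the reactant end of the path and arrives at C5-C2 measuring 1.81 Å at the transition state. The forecast of 2.05 Å for C5-C2 is 0.24 Å longer than the calculated value. For the carbon-oxygen bond the same two points give C8-O3 measuring 1.43 Å at the reactant end of the path and C8-O3 measuring 2.12 Å at the transition state. The forecast of 2.25 Å for C8-O3 is 0.13 Å longer than the calculated value and counts as a hit.

Lengths are one measure, and bond orders are another. By bond order is meant the Wiberg bond order in the IAO basis, by charge the IAO charge, at B3LYP-D3(BJ)/def2-SVP. How much of each breaking bond is left? The bond order of C5-C2 at the transition state, 0.57, is larger than that of C8-O3, 0.31. Along the chain of the diene the optimised structure has a C5-C4 bond order of 1.35 at the transition state, a C6-C8 bond order of 1.43 and a C4-C6 bond order of 1.34. In the carbon dioxide unit you find an O3-C2 bond order of 1.52.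

How far has each breaking bond come, then? C5-C2 has made 41% of its change in bond order, and C8-O3 has made 67% of its change in bond order. C8-O3 is further along than C5-C2 at the transition state. Along the path the bonds change in one stage. The two breaking bonds have made 54% of their change in bond order on average at the transition state. On the position of the saddle point, the blind forecast that the transition state would be central holds: the transition state is central.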